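What the forecaster could see was the two drawn molecules, the list of bonds that change, and the method to be used; what stayed hidden was every energy, every length and every bond order. The reaction is `C[CH:7]=[O:8].C[C:4]1([CH3:3])O[CH2:6]1>>C[CH:7]([OH:8])[CH2:6]O[C:4](C)=[CH2:3]`. To fix the names, partner A is `C[C:4]1([CH3:3])[CH2:6]O1`, which bears C3, C4, H3 and C6, and partner B is `C[CH:7]=[O:8]`, which bears C7 and O8. Partner A is a three-membered ring made of C4, C6 and an oxygen, with two methyl groups on C4. Partner B is a plain aldehyde. In the product the ring is gone. C6-C7 forms and H3-O8 forms, while C4-C6 breaks and C3-H3 breaks. The ring oxygen stays bonded to both C4 and C6 and ends up as the bridge of an open chain. C4-C3 rises to a double bond, and C7-O8 drops to a single bond. The six reacting atoms close a ring of six at the transition state.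

From these drawings the forecaster reasoned that a carbon-carbon single bond of the small ring has to do the job that a double bond normally does in a hydrogen-shifting addition of this type. It thought such a bond to be a poor source of electrons. It reasoned too that a hydrogen would have to be pulled off an ordinary methyl group in the same motion. On the helping side, the forecaster counted the opening of the small ring, an aldehyde carbon that should accept attack readily, and a ring oxygen that should steady the C6 end as it comes away from C4. Weighing these, the forecaster expected a very high barrier all the same.

On geometry, the forecaster argued that the bond from carbon to hydrogen is stiff and would be only partly stretched at the top. The new carbon-carbon bond was expected to be still long there, since the forecaster pictured the aldehyde carbon being approached from a distance like that in related additions. On position, the forecaster judged that the bonds traded in and the bonds gained should roughly balance, so that the top of the path should lie near its middle.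

Now to the calculation, geometry before energy. The optimised saddle point has C6-C7 measuring 2.01 Å at the transition state, on its way to C6-C7 measuring 1.53 Å at the product end of the path. The blind forecast of 2.10 Å for C6-C7 at the transition state came out 0.09 Å too long, which counts as a hit. The hydrogen's old bond is the next to look at: the path begins with C3-H3 measuring 1.10 Å at the reactant end of the path and reaches C3-H3 measuring 1.28 Å at the transition state. For this length, the forecast of 1.35 Å for C3-H3 came out 0.07 Å too long, which counts as a hit. The other two changing bonds complete the six-membered array, with H3-O8 measuring 1.32 Å and C4-C6 measuring 1.90 Å. The motion across the top belongs to a single imaginary frequency of 1121i cm-1; within it, H3-O8 makes up 52% of the stretching of the four forming and breaking bonds in the imaginary mode, and C3-H3 makes up 43% of the stretching of the four forming and breaking bonds in the imaginary mode.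

How far has each bond come? One convention is needed here: the charges are IAO charges and the bond orders are of Wiberg's kind, in the IAO basis, at B3LYP-D3(BJ)/def2-SVP. Among the forming bonds, C6-C7 has covered 53% of the way to its product bond order at the transition state and H3-O8 has covered 40% of the way to its product bond order. Among the breaking bonds, C4-C6 has covered 60% of the way to its product bond order and C3-H3 has covered 45% of the way to its product bond order. Over the set, on average the four forming and breaking bonds stand at 49% of their change in bond order. The calculation also assigns a synchronicity of 0.90 at the transition state. As to where the top sits along the path, the blind forecast that the transition state would be central holds: the transition state is central.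

That leaves the energies, and their convention comes in front of them: the level is M06-2X/def2-TZVP//B3LYP-D3(BJ)/def2-SVP in the gas phase and the energies are given in electronic energy, unless something else is named; a barrier is counted from the complex of the two partners. Across the whole step the calculation finds a reaction energy in electronic energy between the minima at the two ends of the path at M06-2X/def2-TZVP//B3LYP-D3(BJ)/def2-SVP in the gas phase that comes to -16.0 kcal/mol. At this level, the step runs further downhill than the forecaster's guess of a rough balance of bonds would suggest. What does it cost to bend each molecule into its shape at the top? In that bookkeeping, the 60.7 kcal/mol of electronic energy to distort partner A, the 18.3 kcal/mol of electronic energy to distort partner B and the electronic interaction energy of -26.5 kcal/mol between them add up to the barrier of 52.5 kcal/mol in electronic energy above the separated molecules at B3LYP-D3(BJ)/def2-SVP in the gas phase. The climb from the paired reactants comes out as a barrier of 60.4 kcal/mol in electronic energy above the complex of the two partners at M06-2X/def2-TZVP//B3LYP-D3(BJ)/def2-SVP in the gas phase. The blind forecast of 50.0 kcal/mol for the barrier in electronic energy above the complex of the two partners at M06-2X/def2-TZVP//B3LYP-D3(BJ)/def2-SVP in the gas phase came out 10.4 kcal/mol too low.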